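`FC(F)[C@@H:4]1[CH:5]=[N:7][CH2:3]1`

Keep your eye on four bonds, C4-C3, C4-C5, N7-C3 and C5-N7, as you read this reaction: `FC(F)[C@@H:4]1[CH:5]=[N:7][CH2:3]1>>FC(F)/[CH:4]=[CH:5]\[N:7]=[CH2:3]`. As drawn, from left to right, this step is a four-electron ring opening of a 1-azetine.

What do you have on the left? You have a four-membered ring whose atoms run C4, C5, N7, C3 and back to C4. One ring bond is drawn double, C5-N7, and the other three are drawn single. C5 carries one hydrogen. N7 carries no hydrogen and no substituent. C3 is a methylene carbon with its two hydrogens. C4 carries one hydrogen and the difluoromethyl group, and it is the stereocentre of the molecule, drawn with a defined configuration.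

Which bond has to go? C4-C3 breaks, and that opens the ring. Which bond has to be made? Look for a pair of atoms that is unbonded on the left and bonded on the right, and you will find none. The other three bonds stay in place and change their order: C4-C5 rises to a double bond, N7-C3 rises to a double bond, and C5-N7 drops to a single bond. Note where the substituent stands: the difluoromethyl group sits on C4, one end of the bond that breaks, and C3, the other end, bears hydrogens alone.

What is new on the right? You now have an open chain with a methylene end at C3, attached to N7. C4 has lost its stereocentre, and across its new double bond the difluoromethyl group is drawn cis to N7.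

The geometries come from B3LYP-D3(BJ)/def2-SVP; the barriers, electronic energies in the gas phase, count from the reactant at its lowest located minimum. From B3LYP-D3(BJ)/def2-SVP to B3LYP-D3(BJ)/def2-TZVP this step's barrier goes from 34.7 kcal/mol to 32.5 kcal/mol: by -2.2 kcal/mol. The 328 steps of its class computed alike show -1.3 kcal/mol in the median for that change, eight of ten between -1.7 kcal/mol and -0.7 kcal/mol: this step lies under the lower end of that span. Add the class's median to a barrier at B3LYP-D3(BJ)/def2-SVP: in eight of ten or more of these steps the sum lay within 0.6 kcal/mol of the barrier at B3LYP-D3(BJ)/def2-TZVP; on a next step of the class allow for as much. Tried on this step: 33.4 kcal/mol expected, 32.5 kcal/mol found at B3LYP-D3(BJ)/def2-TZVP: off by 0.9 kcal/mol, outside the allowance.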